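Two bonds concern you in `Brc1ccc(-c2nc3[n:1]cn(C)c(=S)n3n2)cc1.[CH3:4][Br:7]>>[CH3:4][n+:1]1cn(c(n2nc(-c3ccc(Br)cc3)nc21)=S)C.[Br-:7]`: N1-C4 forms and C4-Br7 breaks. In kind, the step is a substitution of halide by the ring nitrogen of a pyridine-type ring. What can you read off the drawing? In the substrate, N1 is a ring nitrogen with no substituent. In the product, N1 carries C4 as a methyl group and a positive formal charge, and Br7 stands alone as an anion.

How high is the barrier of this step? Which kind of energy do you quote, and from where do you count? One saddle point can carry several correct numbers, so keep those questions apart.

Now fix the setting: gas-phase electronic energy, with barriers measured from the separate molecules, except where stated. OrbMol v2 (a neural network potential) produced the energies and structures. What do you get in that setting? The computation yields a barrier of 36.9 kcal/mol above the separate molecules, in electronic energy. The path began from a single starting conformer.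

Next, leave the bare electronic energy and change the kind of energy. What does the treatment of low modes after Grimme do? It counts each vibration as something between an oscillator and a free rotor, and the softer the vibration, the closer to the rotor. The barrier measured from the separate molecules grows by 11.9 kcal/mol when free energy (298 K and 1 atm, low modes after Grimme) is used instead of electronic energy. The number to quote for this kind is a barrier of 48.8 kcal/mol above the separate molecules, in free energy.

Now for the zero. Where can you count from? Two partners give you two places: the separated molecules, or the two partners sitting together. From the complex of both partners the electronic barrier is 2.9 kcal/mol higher than from the separate molecules. Written out, you have a barrier of 39.8 kcal/mol above the complex of both partners, in electronic energy. Your final number for this one saddle point is a barrier of 41.9 kcal/mol above the partners' complex, in free energy. The potential approximates ωB97M-V in def2-TZVPD.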